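`Clc1cccc([C:6]#[N+:3][O-:9])c1.CO[C:5]#[CH:4]>>CO[c:5]1[c:6](-c2cccc(Cl)c2)[n:3][o:9][cH:4]1`

`Clc1cccc([C:6]#[N+:3][O-:9])c1.C[C:5]#[CH:4]>>C[c:5]1[c:6](-c2cccc(Cl)c2)[n:3][o:9][cH:4]1`

The two reactions shown share their class: either one, taken from left to right as drawn, is a 1,3-dipolar cycloaddition of a nitrile oxide to an alkyne.

The single change between the two reactions is the group on C5: the methoxy member carries a methoxy group there, bound through its oxygen, and the methyl member carries a methyl group. On the left-hand side of each stand two separate molecules. One is the nitrile oxide, in which a chlorophenyl ring stands on C6 of the chain of C6, N3 and O9, with a formal positive charge on N3 and a formal negative charge on O9. The other is a terminal alkyne, with C5 triply bonded to C4 and a hydrogen on C4. The right-hand side of each is one molecule, holding a ring of five atoms, C5, C6, N3, O9 and C4, and free of formal charges. In both reactions the right-hand side has two bonds that the left-hand side lacks: C6-C5 and O9-C4. No bond between two atoms is gone; C6-N3 drops to a double bond, and C5-C4 drops to a double bond. The changed group stands directly on a reacting atom on both sides: on the left-hand side on the alkyne carbon C5, on the right-hand side on the ring carbon C5, which holds the new bond to C6.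

Reactants and products keep the structures optimised at B3LYP-D3(BJ)/def2-SVP, at whichever level their energy is computed; a reaction energy is, for both members, the difference between the separate, relaxed molecules of the two sides, left-hand side subtracted from right-hand side; lower means more negative or less positive, and a lower member is named only where the two differ by more than 1.0 kcal/mol; what is compared throughout is the electronic reaction energy in the gas phase.

For the reaction energy at B3LYP-D3(BJ)/def2-SVP the calculation returns -85.3 kcal/mol for the methoxy member and -78.5 kcal/mol for the methyl member: the methoxy member is lower in reaction energy by 6.8 kcal/mol.

Taken at ωB97M-V/def2-TZVP, the reaction energy is -88.0 kcal/mol in the methoxy member's case and -81.9 kcal/mol in the methyl member's: a difference of 6.1 kcal/mol, and the methoxy member lies lower.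

The methyl member's reaction energy less the methoxy member's equals the energy of an exchange on paper, in which the methyl member's reaction runs forwards and the methoxy member's backwards.

The methoxy member's reaction energy shifts by -2.7 kcal/mol between B3LYP-D3(BJ)/def2-SVP and ωB97M-V/def2-TZVP; the methyl member's shifts by -3.4 kcal/mol; the difference was +6.8 kcal/mol and becomes +6.1 kcal/mol: a change of 0.7 kcal/mol.

For this class the count runs over 245 pairs, which draw on 172 reactions: 0.5 kcal/mol is the median size of a difference's change, 3.2 kcal/mol that of a reaction energy's shift; in eight pairs out of ten the change is 1.1 kcal/mol or less; for the 156 pairs that can be ranked at B3LYP-D3(BJ)/def2-SVP, the ranking at ωB97M-V/def2-TZVP is the same in 135, reversed in none and too close to call in 21; this pair is one of the pairs counted for the class.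

If a further pair from the class is to be judged, the difference at ωB97M-V/def2-TZVP can be put equal to the one at B3LYP-D3(BJ)/def2-SVP, a rule that is off by 1.1 kcal/mol or less eight times out of ten; the lower member stays the lower in 135 of 156 pairs that can be ranked; single reaction energies are shifted at least twice as much, 3.2 kcal/mol against 0.5 kcal/mol in the median; the accuracy of either level is not what these counts test.

This pair's own difference changes by 0.7 kcal/mol between the two settings, within the rule's 1.1 kcal/mol; at B3LYP-D3(BJ)/def2-SVP as at ωB97M-V/def2-TZVP, the lower reaction energy belongs to the methoxy member.

How often such an estimate holds was counted on some computed cases of the class; for further cases it may hold less often.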